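Let us begin with what the forecaster had on the board: the two structures, the bonds that change, the level, the medium and the question. It had no number from the calculation, neither an energy nor a distance. We write the step out in full: `CC[C:9](C)=[N+:3]=[N-:5].c1coc(C[C:7]#[CH:4])n1>>CC[C@:9]1(C)[N:3]=[N:5][C:7](Cc2ncco2)=[CH:4]1`.

The step drawn here, read from left to right, is a 1,3-dipolar cycloaddition of a diazo compound to an alkyne.

Partner A is `CC[C:9](C)=[N+:3]=[N-:5]`, which bears N3, N5 and C9, and partner B is `[CH:4]#[C:7]Cc1ncco1`, which bears C4 and C7.

Let us read the drawing. C9 carries an ethyl and a methyl group and is bonded to N3, and N5 is the terminal nitrogen. In partner B, C4 is the terminal alkyne carbon and C7 is the internal one, which carries a methylene group joined to the oxazole ring. Two bonds form, C9-C4 and N5-C7, and C9, N3, N5, C7 and C4 end up in one ring of five atoms.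

The forecaster reasoned that the ethyl and methyl groups would push electron density onto C9. It expected that carbon to reach for C4 as the more electrophilic end of the triple bond. It expected N5 to be the weaker bond-forming end, with N5-C7 the longer of the two new contacts at the transition state. The forecaster thought the methylene link would keep the oxazole ring out of conjugation with the triple bond, and it concluded that nothing on the alkyne would lower the barrier. It expected a further cost from C9 becoming a quaternary center. Bringing two molecules together should sacrifice translational and rotational freedom, and that loss should add to the free energy barrier. The forecaster reasoned that ring closure would release a great deal of energy, and it expected an early transition state with both new bonds still long.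

Now we turn to the calculation. Here the level is ωB97M-V/def2-TZVP//B3LYP-D3(BJ)/def2-SVP in the gas phase, energies are told in free energy (low modes after Grimme, 1 atm) and a barrier is measured from the separated molecules, save where something else is named. The path has a single stage.

Two heights belong to this transition state. The calculation gives an 8.2 kcal/mol barrier in electronic energy above the separated molecules at B3LYP-D3(BJ)/def2-SVP in the gas phase. For the free energy it has a 25.6 kcal/mol barrier in free energy (low modes after Grimme, 1 atm) above the separated molecules at ωB97M-V/def2-TZVP//B3LYP-D3(BJ)/def2-SVP in the gas phase. The blind forecast of 28.0 kcal/mol for the barrier in free energy (low modes after Grimme, 1 atm) above the separated molecules at ωB97M-V/def2-TZVP//B3LYP-D3(BJ)/def2-SVP in the gas phase turned out 2.4 kcal/mol too high. The whole step comes with a -42.5 kcal/mol reaction energy in free energy (low modes after Grimme, 1 atm) between the separate, relaxed molecules of the two sides at ωB97M-V/def2-TZVP//B3LYP-D3(BJ)/def2-SVP in the gas phase.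

What does it cost the partners to reach that geometry? The electronic distortion energy of partner A at B3LYP-D3(BJ)/def2-SVP in the gas phase, 14.2 kcal/mol, is larger than that of partner B, 7.9 kcal/mol. Between them the computed structure holds an electronic interaction energy of -13.8 kcal/mol between the two distorted partners at the transition state at B3LYP-D3(BJ)/def2-SVP in the gas phase. On the frontier orbitals, the gap from the HOMO of partner A to the LUMO of partner B at B3LYP-D3(BJ)/def2-SVP, 5.1 eV, is smaller than the gap from the HOMO of partner B to the LUMO of partner A at B3LYP-D3(BJ)/def2-SVP, 5.9 eV.

Let us look at the ring of five atoms in the transition state. The optimised structure has a C9-C4 distance of 2.25 Å at the transition state. The forecast of 2.25 Å for C9-C4 turned out exactly right, which counts as a hit. Across the ring, the other new bond shows an N5-C7 distance of 2.38 Å. The forecast of 2.45 Å for N5-C7 turned out 0.07 Å too long, which counts as a hit. The product end of the path has a C9-C4 distance of 1.50 Å at the product end of the path and an N5-C7 distance of 1.44 Å.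

To ask how far the electrons have moved, we need our terms: by bond order is meant the Wiberg bond order in the IAO basis, by charge the IAO charge, at B3LYP-D3(BJ)/def2-SVP. Between the partners, partner A has given up 0.12 e of charge at the transition state, and partner B has taken up 0.12 e of charge at the transition state. On the bonds already in place, the calculation has a bond order of 1.29 for C9-N3 at the transition state, a bond order of 2.59 for C4-C7 and a bond order of 2.28 for N3-N5.

How far have the new bonds come? The bond order of N5-C7 at the transition state, 0.22, is smaller than that of C9-C4, 0.28. C9-C4 has covered 28% of the way to its product bond order at the transition state, and N5-C7 has covered 20% of the way to its product bond order. On average the two forming bonds stand at 24% of their change in bond order. The blind forecast that the transition state would be early holds: this is an early transition state.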